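Notes to self, reading the drawing before anything else: `C/[N:6]=[N+:9](\C)[N-:8]C(=O)C(F)(F)F.C[C:5](CC#N)=[CH2:7]>>C[N:6]1[N:9](C)[N:8](C(=O)C(F)(F)F)[C@:5](C)(CC#N)[CH2:7]1`.

The step drawn here, read from left to right, is a 1,3-dipolar cycloaddition of an azimine to an alkene.

Start with the groups on `C/[N:6]=[N+:9](\C)[N-:8]C(=O)C(F)(F)F`, a chain of three nitrogens in which each nitrogen carries one group: a methyl group on the end atom N6, a methyl group on the middle atom N9, and a trifluoroacetyl group on the other end atom N8. N6 and N9 are joined by a double bond. The formal charges are drawn as plus on N9 and minus on N8.

The other molecule, `[CH2:7]=[C:5](C)CC#N`, has two unlike alkene ends. C7 is a bare methylene end. C5 is the substituted end, with a methyl group and a cyanomethyl group on it and no hydrogen.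

The product side is one molecule, `C[N:6]1[CH2:7][C@@:5](C)(CC#N)[N:8](C(=O)C(F)(F)F)[N:9]1C`, a neutral five-membered ring of three nitrogens and two carbons. Every atom of both starting molecules is still there. Two bonds are new. N6-C7 forms between the methylated end of the nitrogen chain and the methylene end of the alkene. N8-C5 forms between the acylated nitrogen and the substituted alkene carbon. Going round, the ring reads N6, N9, N8, C5, C7.

No bond breaks outright in the drawing. N6-N9 drops to a single bond, and C7-C5 drops to a single bond. N9 and N8 carry no formal charge on the product side. C5 is drawn there as a stereocentre with one definite configuration.

In this class two molecules become one; a reaction energy here is the product side's energy less the reactant side's, taken between the separate, relaxed molecules of the two sides; the level is B3LYP-D3(BJ)/def2-SVP in the gas phase, for geometries and harmonic frequencies too; 298.15 K, every species an ideal gas at 1 atm.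

A correction of +20.4 kcal/mol leads from this step's reaction energy of -46.5 kcal/mol in electronic energy to -26.1 kcal/mol in free energy.

The entropy term alone comes to +17.0 kcal/mol: the product is one molecule where two moved and turned freely, and that motion is now vibration; the rest of the correction, +3.4 kcal/mol, is zero-point energy and thermal enthalpy.

Taking every class together, over 22,021 computed steps in which two molecules become one, none larger than 28 non-hydrogen atoms, the median correction is +18.1 kcal/mol, four in five from +16.1 kcal/mol to +19.7 kcal/mol; so a step of no known class is estimated by its electronic reaction energy plus 18.1 kcal/mol, with 2.0 kcal/mol as the margin. That margin comes from the classes counted, most of them cycloadditions, and does not hold for every class: many steps that join two molecules add only about 15 kcal/mol.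

The 232 steps counted for this class have their median correction at +19.0 kcal/mol, and four in five of the corrections lie between +17.4 kcal/mol and +19.8 kcal/mol; the step told here stands over that range.

The class's rule gives a further step's reaction energy in free energy as its electronic reaction energy plus 19.0 kcal/mol, give or take 1.6 kcal/mol (how far that range reaches from its median); neither margin says how accurate a reaction energy is at this level: each measures the spread of the correction.

For this step the coarser estimate is -28.4 kcal/mol, the computed value -26.1 kcal/mol: 2.3 kcal/mol away, outside the coarser rule's margin of 2.0 kcal/mol.

The class's rule yields -46.5 kcal/mol plus 19.0 kcal/mol, that is -27.5 kcal/mol, and leaves 1.4 kcal/mol to the computed -26.1 kcal/mol: inside the class's margin of 1.6 kcal/mol; here the class's rule comes nearer; a step beyond the end of the class's range that lies nearer the median can still lie inside the class's margin, which is that range's longer side.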